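`C[N:2]=[CH2:9].[CH2:8]=[CH:5][NH2:4]`

Two bonds have to be made, C9-H8 and N2-N4, and one has to be broken, C8-H8, in the reaction `C[N:2]=[CH2:9].[CH2:8]=[CH:5][NH2:4]>>[H]/[C-:8]=[CH:5]/[NH2+:4][N:2](C)[CH3:9]`. H8 starts on C8 of `[CH2:8]=[CH:5][NH2:4]` and ends on C9, the methylene end of `[CH2:9]=[N:2]C`. N2 bears a methyl group and is joined to C9 by a double bond in the reactant; C9-N2 drops to a single bond. C9 ends as a second methyl group on N2. As drawn, `[H]/[C-:8]=[CH:5]/[NH2+:4][N:2](C)[CH3:9]` has a formal positive charge on N4 and a formal negative charge on C8, and the double bond between C5 and C8 stands on both sides of the arrow. H8 and N4 both come from one molecule, three bonds apart along H8, C8, C5 and N4, and C9 and N2 are neighbours in the other. The new bond N2-N4 joins the two molecules, and H8 is the one atom that changes molecule.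

For the walk along the path, what follows is electronic energy at B3LYP-D3(BJ)/def2-SVP in the gas phase wherever nothing else is named, with each barrier counted from the complex of the two partners. Also, bond orders are Wiberg bond orders in the IAO basis. The bonds to look at are C8-H8, C9-H8 and N2-N4. In the calculation, 1% into the stretch of the path in which the bonds change, the electronic energy at B3LYP-D3(BJ)/def2-SVP in the gas phase stands at 38.8 kcal/mol above the complex of the two partners; C9-H8 is 2.05 Å long (bond order 0.03), N2-N4 is 2.10 Å long (0.11), C8-H8 is 1.10 Å long (0.93).

Do C8-H8 and C9-H8 change together or one after the other? Along the path C8-H8 and C9-H8 change together. C8-H8 reaches half of its change at 32% of the stretch of the path in which the bonds change, and C9-H8 reaches half of its change at 33% of that stretch.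

And where does N2-N4 stand on the same stretch? N2-N4 reaches half of its change at 45% of that stretch.

Where does the transition state lie? The transition state comes at 52% of that stretch. How high does it stand? The saddle point carries a barrier in electronic energy above the complex of the two partners at B3LYP-D3(BJ)/def2-SVP in the gas phase that comes to 91.2 kcal/mol. Beside it stands a barrier in electronic energy above the complex of the two partners at ωB97M-V/def2-TZVP//B3LYP-D3(BJ)/def2-SVP in the gas phase that comes to 94.7 kcal/mol.

Which of the two new bonds has come further at that point? C9-H8 is further along than N2-N4 at the transition state. How much of the change in bond order is done there? The three forming and breaking bonds have made 72% of their change in bond order at the transition state, on average: by that measure (under 40% early, over 60% late) it is late; where it lies on the way, in per cent of the stretch, is another measure.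

Along the path the bonds change in one stage. Beyond the saddle point, the bonds to read remain N2-N4, C9-H8 and C8-H8. 76% into the stretch of the path in which the bonds change, the electronic energy at B3LYP-D3(BJ)/def2-SVP in the gas phase stands at 87.6 kcal/mol above the complex of the two partners; C9-H8 is 1.12 Å long (bond order 0.84), N2-N4 is 1.64 Å long (0.80), C8-H8 is 1.97 Å long (0.10). At 76% of that stretch the path is not yet at its end: the energy there lies 9.5 kcal/mol above the minimum at the product end of the path. The calculation gives a reaction energy of 78.1 kcal/mol in electronic energy between the minima at the two ends of the path at B3LYP-D3(BJ)/def2-SVP in the gas phase.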